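Start with what is drawn around the reacting atoms, and here is what you have on the board: `CC(C)Oc1cccc[c:2]1-[c:3]1[n:8][o:1][c:5](=O)[o:9]1>>CC(C)Oc1cccc[c:2]1[N:8]=[C:3]=[O:9].O=[C:5]=[O:1]`. The step drawn here, read from left to right, is a loss of carbon dioxide from a dioxazolone to an isocyanate (the Lossen type).

What do you see on the left? One molecule: a benzene ring joined to a five-membered ring, the dioxazolone. The link between them is C2-C3, with C2 in the benzene ring and C3 in the dioxazolone. On the ring carbon next to C2 sits an isopropoxy group. Now look inside the dioxazolone: O1 stands between N8 and C5, and O9 stands between C5 and C3. C5 also carries a carbonyl oxygen outside the ring.

And on the right? Two molecules. One is the isocyanate, with a chain of N8, C3 and O9 attached to C2 of the benzene ring. The other is carbon dioxide, in which C5 holds O1 and the carbonyl oxygen.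

Which bond is new? Only one: C2-N8 forms, and the benzene ring is now attached through nitrogen where it was attached through carbon. Which bonds are gone? Three of them: C2-C3 breaks, N8-O1 breaks, and C5-O9 breaks. The last two of these open the five-membered ring at two places. What happens to the oxygens that remain bonded? C3-O9 rises to a double bond, and O1-C5 rises to a double bond.

The class is one in which one molecule becomes two; a single level serves throughout, B3LYP-D3(BJ)/def2-SVP in the gas phase, for geometries and harmonic frequencies too; both reaction energies are differences between the separate, relaxed molecules of the two sides, product side less reactant side; each species counts as an ideal gas at 1 atm, 298.15 K. This step's reaction energy is -44.2 kcal/mol in electronic energy and -57.9 kcal/mol in free energy: a correction of -13.7 kcal/mol. -12.3 kcal/mol is the entropy term by itself: splitting one molecule into two trades vibration for translation and rotation; zero-point energy and thermal enthalpy make up the other -1.4 kcal/mol of the correction. Across all classes, over 8,144 computed steps in which one molecule becomes two (none larger than 24 non-hydrogen atoms), around a median of -15.1 kcal/mol, four in five of the corrections lie from -17.1 kcal/mol to -13.3 kcal/mol; a step of an unknown class can go by this: take 15.1 kcal/mol off its electronic reaction energy, give or take 2.0 kcal/mol. That margin comes from the steps counted, most of which lose a small molecule, and does not hold for every class: many steps that split a molecule take off about 18 kcal/mol. Within the class, over 256 counted steps, the correction has its median at -14.1 kcal/mol; -14.6 kcal/mol to -13.7 kcal/mol holds four of five; this step's own correction lies at the upper end of that range. The finer rule puts the reaction energy in free energy of a further step of the class at its electronic reaction energy less 14.1 kcal/mol, margin 0.5 kcal/mol (how far that range reaches from its median); it is the correction's spread that the margin measures: how accurate the reaction energy is at this level is another matter. On this step, by the count of molecules alone, -44.2 kcal/mol less 15.1 kcal/mol gives -59.3 kcal/mol, 1.4 kcal/mol from the computed -57.9 kcal/mol: inside the count's margin of 2.0 kcal/mol. The class's rule yields -44.2 kcal/mol less 14.1 kcal/mol, that is -58.3 kcal/mol, and leaves 0.4 kcal/mol to the computed -57.9 kcal/mol: inside the class's margin of 0.5 kcal/mol; the nearer estimate is the class's.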